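`C[C@@H]1[O:5][C@@H:7]1[CH:6](C)C`

The bonds to be made and broken run between the named atoms C6, C7, H7 and O5 of the reaction `C[C@@H]1[O:5][C@@H:7]1[CH:6](C)C>>C[C@@H]1[O+:5]=[C-:7]1.C[CH2:6]C`. The bonds that change in this step: a carbon-hydrogen bond forms, a carbon-carbon bond breaks, a carbon-hydrogen bond breaks and a carbon-oxygen single bond becomes a double bond; the members of its class, steps that start from one molecule, drawn from two public data sets and recomputed here, share this pattern. In the steps of one class the same bonds change and the same ones share an atom; the members have at most 10 non-hydrogen atoms. The reactant is an epoxide: a three-membered ring of O5, C7 and a third atom, a carbon that carries a methyl group and one hydrogen. C7 is a stereocentre with four different partners: O5, that ring carbon, H7 and C6. C6 is the central carbon of an isopropyl group, and besides C7 it bears two methyl groups and one hydrogen. H7 is the one hydrogen on C7. C7-H7 breaks and C6-H7 forms, so that H7 ends up bonded to C6. C6-C7 breaks in the same step, and one molecule becomes two. One product is propane, in which C6 bears the former H7 as a new hydrogen. C7-O5 rises to a double bond in the other product, a three-membered ring with a formal positive charge on O5 and a formal negative charge on C7. C7 there is bonded to O5 and to the ring carbon alone. In this class one molecule passes through the saddle point; level, geometries and harmonic frequencies: B3LYP-D3(BJ)/def2-SVP, gas phase; both barriers count from the minimum at the reactant end of the path. To the electronic barrier is added the change in zero-point energy, the energy that a molecule's vibrations keep even at absolute zero. With zero-point energy the barrier of this step reads 84.7 kcal/mol, in electronic energy 89.0 kcal/mol: they differ by the correction, -4.3 kcal/mol. Over 199 counted steps of the class: a median correction of -4.3 kcal/mol, -5.3 kcal/mol to -3.2 kcal/mol for four in five; this step's correction lies inside that range. With 4.3 kcal/mol taken off, the electronic barrier met the barrier with zero-point energy within 1.1 kcal/mol in at least four of five counted steps; the same serves for a further step of the class. On this step the rule predicts 84.7 kcal/mol, the calculation finds 84.7 kcal/mol, 0.0 kcal/mol away, inside the margin.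

How often such an estimate holds was counted on some computed cases of the class; for further cases it may hold less often.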